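Let us begin with what the forecaster could see on the page. It had the structures of the two reactants, the bonds that change and the question put to it. What could it not see? It saw no number from the calculation, neither an energy nor a length. Here is the reaction as drawn: `C1C(CCN(C1)C(=O)c1ccccc1)c1n[c:2]([Cl:8])nc2c1cccc2.Fc1cc[c:6]([O-:4])cc1>>C1C(c2n[c:2]([O:4][c:6]3ccc(cc3)F)nc3c2cccc3)CCN(C(=O)c2ccccc2)C1.[Cl-:8]`.

The step is an attack of an anionic nucleophile on a halogen-bearing aromatic carbon.

What can you read off the drawing? In the substrate, C2 carries Cl8 and stands between two ring nitrogens. In the 4-fluorophenoxide, O4 sits on C6 and bears the negative charge. Between the two sides, C2-O4 forms and C2-Cl8 breaks.

So what did the forecaster make of this? It reasoned that the two ring nitrogens should leave C2 strongly short of electrons. It judged that the 4-fluorophenoxide would be only a moderately reactive nucleophile. It expected the ring to be disturbed before chloride could leave, and so it pictured a forming C2-O4 bond that would be clearly shorter than a mere contact yet longer than the bond in the product. It expected C2-Cl8 to be stretched, since chloride should leave easily once adduct character had developed. For the energy, the forecaster reasoned that contacts between the bound partners would cost the bare anion some of its advantage. It also expected a tight transition state to add to the free energy. The forecaster concluded with a single figure for the barrier.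

Now you can turn to the calculation. The neural network potential OrbMol v2 supplied both energies and geometries. Gas-phase free energy (298 K and 1 atm, low modes after Grimme) is meant, counted from the complex of both partners, unless noted.

What does the whole step come to? You are looking at a reaction energy of -20.4 kcal/mol from one end of the path to the other, with the products together as one complex. And how high is the climb? This step has a 12.2 kcal/mol barrier, and the blind forecast of 14.0 kcal/mol for the barrier came out 1.8 kcal/mol too high. The path was traced from a single initial conformer.

Next, the geometry and the bonding. Wiberg bond orders and charges are those of GFN2-xTB.

Take the forming bond. The computed structure has C2-O4 measuring 1.79 Å in the transition state, and the forecast of 1.90 Å for C2-O4 lay 0.11 Å too long. Set beside that figure, the product has C2-O4 of length 1.37 Å at the path's product end. What do the bond orders say around O4? The saddle point pairs C2-O4 with a bond order of 0.49 at the saddle point with C6-O4 with a bond order of 1.19.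

And what of chloride? Here you find C2-Cl8 with a bond order of 0.89. The computed geometries give C2-Cl8 of length 1.75 Å at the reactant end, against C2-Cl8 measuring 1.79 Å in the transition structure. The forecast of 2.05 Å for C2-Cl8 ended up 0.26 Å too long. The potential approximates ωB97M-V/def2-TZVPD. A shift fitted to DFT on related steps lowered the energy of the saddle point by three tenths of a kcal/mol.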